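`CO[C:1]([O:4][CH2:5][C:9](c1ccccc1)=[CH2:3])=[S:6]>>CO[C:1](=[O:4])[S:6][CH2:3][C:9](c1ccccc1)=[CH2:5]`

`CO[C:1]([O:4][CH2:5][C:9](c1cccnc1)=[CH2:3])=[S:6]>>CO[C:1](=[O:4])[S:6][CH2:3][C:9](c1cccnc1)=[CH2:5]`

The two reactions drawn here belong to one class: read from left to right, each is a [3,3] rearrangement of an O-allylic thiono compound to the S-allylic thiolo compound, drawn as one step.

The single change between the two structures stands on C9: the phenyl member carries a phenyl group there, the 3-pyridyl member a 3-pyridyl group, a six-membered ring with one nitrogen atom, separated by one ring carbon from the ring carbon bound to C9. All else is the same in both molecules. In each reactant, C1 bears a methoxy group, a double bond to S6 and a single bond to O4; O4 is joined to the methylene carbon C5, C5 to C9, and C9 by a double bond to the terminal methylene carbon C3. In both members the S6-C3 bond forms and the O4-C5 bond breaks in the same step. C1-O4 rises to a double bond and S6-C1 drops to a single bond; C5-C9 rises to a double bond and C9-C3 drops to a single bond. The varied group sits on an atom that itself neither forms nor breaks a bond, next to both C3 and C5. In each product, C1 bears the methoxy group, a double bond to O4 and a single bond to S6; S6 is joined to C3, C3 to C9, and C9 by a double bond to C5, with the phenyl or 3-pyridyl group still on C9.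

Each structure is the one optimised at B3LYP-D3(BJ)/def2-SVP, whatever the level of its energy; both members' barriers are counted from the reactant at its lowest located minimum; no lower barrier is named where the two lie within 1.0 kcal/mol; electronic energy and the gas phase apply to every barrier here. The members are compared by their chair transition states, and the boat ones are left out.

At M06-2X/def2-TZVP the barrier is 33.1 kcal/mol for the phenyl member and 32.0 kcal/mol for the 3-pyridyl member; between the two lies a gap of 1.1 kcal/mol, the 3-pyridyl member being the lower.

The barriers at ωB97M-V/def2-TZVP are 31.4 kcal/mol for the phenyl member and 31.0 kcal/mol for the 3-pyridyl member: 0.4 kcal/mol apart, and so too close to call.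

The phenyl member's barrier moves by -1.7 kcal/mol from M06-2X/def2-TZVP to ωB97M-V/def2-TZVP, the 3-pyridyl member's by -1.0 kcal/mol; the 3-pyridyl member's barrier less the phenyl member's makes a gap of -1.1 kcal/mol before the change and of -0.4 kcal/mol after, a move of 0.7 kcal/mol.

Taking the counted pairs of the class together, 143 pairs of 121 reactions, the sizes of the moves have these medians: 1.2 kcal/mol for a barrier, 0.2 kcal/mol for a gap; for eight of ten gaps the move is 0.4 kcal/mol or less; among the 80 pairs with a called gap at M06-2X/def2-TZVP the order is the same at ωB97M-V/def2-TZVP for 73, the other way round for none and too close to call for 7; this pair is one of those counted.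

Turning to a further pair of the class, the gap at M06-2X/def2-TZVP stands for the gap at ωB97M-V/def2-TZVP, give or take 0.4 kcal/mol in eight cases of ten; against a gap's 0.2 kcal/mol, a barrier's own median move is 1.2 kcal/mol: twice as much or more; how true either level is lies outside these numbers.

Worked on this pair: a move of 0.7 kcal/mol, beyond the allowance of 0.4 kcal/mol; the order of the two is called at M06-2X/def2-TZVP and too close to call at ωB97M-V/def2-TZVP.

How often such an estimate holds was counted on some computed cases of the class; for further cases it may hold less often.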